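Forecast first, then the numbers, item by item. Looking at the two drawn molecules, the forecaster thought at once of a cycloaddition of a three-atom dipole onto an alkene. For the labels: partner A is `[CH:9]#[N+:2][CH2-:6]`, which bears N2, C6 and C9, and partner B is `[CH2:4]=[C:3](C)SC`, which bears C3 and C4. The whole step, with labels, is `[CH:9]#[N+:2][CH2-:6].CS[C:3](C)=[CH2:4]>>CS[C@@:3]1(C)[CH2:6][N:2]=[CH:9][CH2:4]1`. Read off the drawing: C9-C4 forms and C6-C3 forms, and that closes a five-membered ring. C3 carries a methyl group and a methylthio group, so in the product it has four non-hydrogen neighbours. C4 is an unsubstituted methylene end.

Now the reasoning behind the guesses. The forecaster reasoned that the sulfur lone pair would push electron density onto C4. It reasoned that the filled orbital of the alkene should therefore have its main lobe at C4. The empty orbital of the dipole was thought to sit mostly on C9, so the forecaster expected the C9-C4 contact to be the tighter of the two at the saddle point. For C6-C3 the forecaster argued that C3 would have the weaker orbital coefficient and would also be the carbon with two substituents on it, so this distance was expected to stay stretched. On the barrier, the forecaster judged that the dipole should be very reactive. It reasoned that the orbital pairing with this particular alkene would be only middling, and that making the fully substituted carbon at C3 would cost something extra. The forecaster thought that close contacts of the substituents with the dipole might give part of that back. On the position of the saddle point, the forecaster argued that trading two pi systems for two sigma bonds and an imine should release a lot of energy. With both new bonds expected to be still long, the forecaster concluded that the transition state should come early on the path.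

That is all the forecast commits to. On to the calculation, geometry before energy.

The optimised saddle point has a single imaginary frequency of 391i cm-1, and the path has a single stage. Start with the contact at the methylene end of partner B: the structure shows C9-C4 at 2.35 Å at the transition state. For this distance, the forecast of 2.20 Å for C9-C4 is 0.15 Å shorter than the calculated value and counts as a hit. For scale, the finished bond is C9-C4 at 1.51 Å at the product end of the path.

Next the contact at the substituted carbon. Here the saddle point has C6-C3 at 2.53 Å at the transition state. The forecast of 2.55 Å for C6-C3 is 0.02 Å longer than the calculated value and counts as a hit. The finished bond comes out as C6-C3 at 1.56 Å at the product end of the path.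

Note to self on the frontier orbitals of the separate partners: the gap from the HOMO of partner B to the LUMO of partner A at B3LYP-D3(BJ)/def2-SVP, 5.4 eV, is smaller than the gap from the HOMO of partner A to the LUMO of partner B at B3LYP-D3(BJ)/def2-SVP, 5.9 eV. Definitions for what comes next: bond orders are Wiberg bond orders in the IAO basis and charges are IAO charges, at B3LYP-D3(BJ)/def2-SVP. As for the electron flow at the saddle point, partner A has given up 0.12 e of charge at the transition state.

Now the energy. Convention for these notes: energies are given in electronic energy at ωB97M-V/def2-TZVP//B3LYP-D3(BJ)/def2-SVP in the gas phase, unless something else is named, and a barrier is counted from the separated molecules. Over the whole step the calculation gives a reaction energy of -74.8 kcal/mol in electronic energy between the separate, relaxed molecules of the two sides at ωB97M-V/def2-TZVP//B3LYP-D3(BJ)/def2-SVP in the gas phase. The climb to the saddle point is an 8.2 kcal/mol barrier in electronic energy above the separated molecules at ωB97M-V/def2-TZVP//B3LYP-D3(BJ)/def2-SVP in the gas phase. On that height, the blind forecast of 14.0 kcal/mol for the barrier in electronic energy above the separated molecules at ωB97M-V/def2-TZVP//B3LYP-D3(BJ)/def2-SVP in the gas phase lies 5.8 kcal/mol over the calculated value.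

Last question: how far have the bonds come at the saddle point? The two new contacts show a C9-C4 bond order of 0.28 at the transition state and a C6-C3 bond order of 0.22. The alkene bond of partner B has a C4-C3 bond order of 1.65, and inside partner A there is an N2-C6 bond order of 1.47. In terms of progress, on average the two forming bonds stand at 25% of their change in bond order. Where the saddle point sits on the path: the blind forecast that the transition state would be early holds: this is an early transition state.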